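`C/[N:8]=[CH:1]\C.C[N:2](C)[CH3:6]`

A ring of four reacting atoms, C1, N2, C6 and N8, stands at the saddle point of this step: `C/[N:8]=[CH:1]\C.C[N:2](C)[CH3:6]>>C[N:8]([CH:1](C)[N:2](C)C)[CH3:6]`. The steps of one class all share one pattern of changing bonds between the same elements; in this step two carbon-nitrogen bonds form, a carbon-nitrogen bond breaks and a carbon-nitrogen double bond becomes a single bond; the members are steps that start from two molecules, taken from a public data set and computed anew. Of a structure only the changing bonds, and which of them have an atom in common, decide on membership; 10 non-hydrogen atoms is the largest member's size. One molecule is an imine, drawn with a double bond between C1 and N8. C1 carries a methyl group and one hydrogen beside that double bond, and N8 carries a methyl group of its own. The other molecule is trimethylamine, in which N2 carries three methyl groups. The carbon of one of these methyl groups is C6, and it bears three hydrogens. Neither molecule carries a formal charge as drawn. Four bonds change in this one step. N2-C1 forms, joining the amine nitrogen to the imine carbon. C6-N2 breaks, which detaches the labelled methyl group from N2. C6-N8 forms, placing that methyl group on the imine nitrogen. C1-N8 drops to a single bond. The two molecules end as one, a diamine in which both nitrogens stand on C1. C1 now bears N2, N8, a methyl group and a hydrogen; N2 bears C1 and two methyl groups; N8 bears C1 and two methyl groups, C6 among them. Measured from the separated molecules, the two barriers share one level, B3LYP-D3(BJ)/def2-SVP, which also gave geometries and harmonic frequencies; each gas counts as ideal, 1 atm, 298.15 K; in this class two molecules meet at the saddle point. From electronic to Gibbs free energy a barrier adds three changes: zero-point energy, thermal enthalpy, and entropy times minus the temperature. For this step the calculation gives 70.6 kcal/mol in electronic energy and 83.0 kcal/mol in free energy: its correction is +12.4 kcal/mol. Taken alone the entropy term amounts to +12.9 kcal/mol; joining two freely moving molecules into one unit at the saddle point trades translation and rotation for vibration. 102 steps counted for the class: a median correction of +13.9 kcal/mol, four in five between +12.0 kcal/mol and +15.1 kcal/mol; this step's correction lies inside that range. A margin of 1.9 kcal/mol around the electronic barrier plus 13.9 kcal/mol took in at least four in five of these steps: keep it for a further step. For this step the sum is 84.5 kcal/mol, the computed barrier 83.0 kcal/mol: a gap of 1.5 kcal/mol, inside the margin.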